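`N#C[C:9](C#N)=[CH:6][CH2:7][N:3]=[N+:1]=[N-:4]>>N#C[C:9](C#N)([CH:6]=[CH2:7])[N:4]=[N+:1]=[N-:3]`
`c1cncc([C:9](c2cccnc2)=[CH:6][CH2:7][N:3]=[N+:1]=[N-:4])c1>>c1cncc([C:9](c2cccnc2)([N:4]=[N+:1]=[N-:3])[CH:6]=[CH2:7])c1`
Read from left to right, both reactions drawn here are of one class: each is a [3,3]-sigmatropic shift of an allylic azide (Winstein rearrangement).

The cyano member and the 3-pyridyl member share one working core. A methylene carbon, C7, carries an azide through N3, and the nitrogens run N3, N1, N4, with N4 at the free end. C7 is bonded to C6, and C6 is joined by a double bond to C9. In both members one new bond is made and one is broken: N4-C9 forms and N3-C7 breaks. Along the carbon chain, C6-C9 drops to a single bond and C7-C6 rises to a double bond. The three nitrogens stay linked to one another, so the azide ends up attached through what was its free end, and N3 becomes the new free end.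

The one change between the members sits directly on C9, an atom that gains a bond. C9 carries two identical groups. In the cyano member these are two cyano groups, each bonded to C9 through its carbon, which has a triple bond to nitrogen. In the 3-pyridyl member they are two 3-pyridyl groups, each bonded to C9 through a ring carbon. Each such ring is six-membered, with five carbons and one nitrogen, and one ring carbon stands between that nitrogen and the point of attachment.

Each product is an isomer of its starting azide. C9 now holds N4, C6 and the two unchanged groups, and C7 is a terminal methylene on a vinyl group.

The numbers compared are electronic energies in the gas phase; both levels are asked on one set of geometries, optimised at B3LYP-D3(BJ)/def2-SVP; gaps of 1.0 kcal/mol or less are left uncalled; both members' barriers are counted from the reactant at its lowest located minimum. At M06-2X/def2-TZVP the calculation gives 36.3 kcal/mol for the cyano member and 29.9 kcal/mol for the 3-pyridyl member; the gap is 6.4 kcal/mol, and the lower barrier is the 3-pyridyl member's. The barriers at ωB97M-V/def2-TZVP are 35.2 kcal/mol for the cyano member and 29.0 kcal/mol for the 3-pyridyl member; the 3-pyridyl member's is the lower by 6.2 kcal/mol. Set against M06-2X/def2-TZVP, ωB97M-V/def2-TZVP moves the cyano member's barrier by -1.1 kcal/mol and the 3-pyridyl member's by -0.9 kcal/mol; the gap, the 3-pyridyl member's barrier less the cyano member's, goes from -6.4 kcal/mol to -6.2 kcal/mol: a move of 0.2 kcal/mol. Taking the counted pairs of the class together, 106 pairs of 82 reactions, the median size of a barrier's move is 0.9 kcal/mol, that of a gap's move 0.3 kcal/mol; 0.4 kcal/mol or less holds for eight of ten gaps; 88 of the pairs have a gap that is called at M06-2X/def2-TZVP: at ωB97M-V/def2-TZVP the order is kept in 88 of these, turned round in none and too close to call in none; this pair is one of those counted. When a further pair of the class is taken up, the gap at ωB97M-V/def2-TZVP is estimated as the gap at M06-2X/def2-TZVP, plus or minus 0.4 kcal/mol in eight cases of ten; the barriers themselves move at least twice as far: 0.9 kcal/mol in the median against 0.3 kcal/mol; what is counted is how the change of level carries through a pair, not the error of either level. For this pair the gap's move is 0.2 kcal/mol: within the 0.4 kcal/mol of eight in ten; the order of the two holds, with the 3-pyridyl member the lower at M06-2X/def2-TZVP as at ωB97M-V/def2-TZVP.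

How often such an estimate holds was counted on some computed cases of the class; for further cases it may hold less often.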